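A: In the reaction as drawn, `C(C)(C)(/[C:9](=[CH:2]/[C@@H]1N(c2cccc(C)c2)C(=Nc2ccccc21)n1ncnc1)[O:8][CH2:5][CH:6]=[CH2:7])C>>c12c([C@H]([C@@H:2]([CH2:7][CH:6]=[CH2:5])[C:9](=[O:8])C(C)(C)C)N(C(n3cncn3)=N2)c2cccc(c2)C)cccc1`, C9 carries a tert-butyl group beside O8, and O8 carries the allyl chain C5, C6, C7, which ends in an unsubstituted methylene at C7. C2 bears one hydrogen and is bonded to a ring carbon, and a ring nitrogen next to that carbon bears a methylphenyl group.

B: What kind of step is it?

A: The reaction is the Claisen rearrangement of an allyl enol ether.

B: Which bonds change?

A: C7-C2 forms and C5-O8 breaks. C9-C2 falls to a single bond and O8-C9 turns into a double bond. C6-C5 turns into a double bond and C7-C6 turns into a single bond. In the product, O8 is a carbonyl oxygen on C9, and C2 holds the allyl chain through C7.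

B: What would one expect from those groups?

A: The forecaster reasoned that the tert-butyl group on C9 would stabilise a polarised fragment and weaken the carbon-oxygen bond. It expected the ring at C2 to hinder the approach of C7 and to cost some energy. It judged that the gain at C9 should outweigh that cost, and it expected a barrier below that of the unsubstituted parent. The forecaster thought the tert-butyl group should stretch C5-O8 past the parent's length. It reasoned that hindrance at C2 should keep C7-C2 long.

B: How long are those two bonds at the transition state?

A: The calculation finds lengths of 2.30 Å for C7-C2 and 1.91 Å for C5-O8 in the transition state. The guess of 2.32 Å for C7-C2 was 0.02 Å too long. Turning to the breaking bond, the forecast of 1.98 Å for C5-O8 turned out 0.07 Å too long.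

B: And the bonding there?

A: Bond orders are Wiberg values, taken from GFN2-xTB. The two drawn bonds carry a C7-C2 bond order of 0.30 at the saddle point and a C5-O8 bond order of 0.45. Around C9 the structure has a C9-C2 bond order of 1.47 and an O8-C9 bond order of 1.36. Around C6 it has a C6-C5 bond order of 1.36 and a C7-C6 bond order of 1.57.

B: What is the barrier?

A: Both energies and geometries come from OrbMol v2, a neural network potential. The measure is gas-phase electronic energy, from the minimum at the start of the path, where nothing else is named. The climb comes out as a barrier of 28.2 kcal/mol. The blind forecast of 25.0 kcal/mol for the barrier turned out 3.2 kcal/mol too low. The path started from a single starting conformer.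

B: And the product?

A: The product side comes with a reaction energy of -23.2 kcal/mol, between the two end minima. The potential approximates ωB97M-V with def2-TZVPD. To match DFT on similar steps, the energy of the saddle point was lowered by three tenths of a kcal/mol.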